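Before trusting any number, look at what is drawn: `C1CN(CCO1)C(=O)Cn1nc(N(C(c2onc(-c3c(cccc3)O)c2)=O)C[CH:6]=[CH2:9])[c:3]c1C>>C(=O)(Cn1c(C)[c:3]2c(N(C(c3cc(-c4c(O)cccc4)no3)=O)C[C@H:6]2[CH2:9])n1)N1CCOCC1`. C3 bears the unpaired electron on a pyrazole ring, between the ring carbon with the methyl group and the ring carbon with the amide nitrogen. That nitrogen carries an isoxazole carbonyl group and the allyl group, whose internal carbon C6 is double-bonded to the methylene end C9. The reaction is a five-membered ring closure by an aryl radical on an allyl group.

What has to change? C6-C3 forms and C9-C6 falls to a single bond, and the unpaired electron sits on C9 in the product.

What should such a closure cost? The forecaster reasoned that high s character in the radical orbital at C3 made this radical very reactive. It thought that replacing a pi bond with a carbon-carbon sigma bond would make the addition strongly exothermic, and it expected the forming bond to stay long at the transition state. A closure on this ring should cost more than one on a benzene-based analogue. The forecaster argued that the pyrazole ring splayed its outer bonds apart, so fusing another ring would bend angles at the saddle point. The allyl arm would also need some rotation to face C3.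

So how long is the forming bond at the transition state? The optimised structure has C6-C3 at 2.25 Å at the saddle. Beside it stands C6-C3 measuring 1.51 Å in the path's last minimum. The blind guess of 2.25 Å for C6-C3 at the saddle is exactly the calculated value.

And what of the alkene bond, the other half of the question? The optimised structures show a C9-C6 separation of 1.32 Å at the start of the path, C9-C6 measuring 1.35 Å in the transition state and C9-C6 measuring 1.49 Å at the end of the path.

Lengths say nothing directly about the height of the climb, so an energy is needed. Note that gas-phase electronic energy is meant, counted from the reactant-side minimum. The neural network potential OrbMol v2 gave geometries and energies. The computation finds a barrier of 3.2 kcal/mol. The blind guess of 7.5 kcal/mol for the barrier lies 4.3 kcal/mol over the calculated value. The path was traced from a single initial conformer.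

One question remains: where does the step finish? The answer is a reaction energy of -34.1 kcal/mol, from one end of the path to the other. The potential was fitted to ωB97M-V/def2-TZVPD.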